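Read off the structures as drawn, the substituents of `COC[C@@H:6]1[CH2:8][C:1](OC)=[N:5]1` stand at two ring positions. C1 carries a methoxy group, attached through its oxygen. C6 carries a methoxymethyl group and one hydrogen, and it is the one stereocentre of the molecule. C8 is a methylene carbon with two hydrogens and no substituent, and N5 carries no substituent at all.

The ring has four members, three carbons and one nitrogen, with one double bond inside it. Its labelled atoms run C1, N5, C6, C8 and back to C1. The double bond lies between C1 and N5, so the carbon with the methoxy group and the carbon with the methoxymethyl group are the two ring neighbours of N5, and C8 is the ring neighbour of both of these carbons.

In this step, C8-C6 breaks and the ring opens, C1-N5 drops to a single bond, and C8-C1 and N5-C6 each rise to a double bond. No pair of atoms that was unbonded in the reactant becomes bonded.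

The product, `COC/[CH:6]=[N:5]/[C:1](OC)=[CH2:8]`, is an open chain with its four labelled atoms in the order C8, C1, N5, C6. C8 is now a methylene end that keeps its two hydrogens. The methoxy group stays on C1, the carbon between C8 and N5. C6 keeps its hydrogen and its methoxymethyl group, is no longer a stereocentre, and stands at the far end of the chain in the (E) form. Reactant and product are drawn as neutral molecules of the same formula, and every group of the ring reappears in the chain on the atom that carried it.

This reaction's class has a card, which rests on 41 reactions of our own computing; each is, as drawn, a four-electron ring opening of a 1-azetine, and has a path that joins its two ends; all of them are computed here along the path that forms the new carbon-nitrogen double bond in the (E) form, and start from a 2-methoxy-1-azetine with a group at position 4. Energies are electronic energies at ωB97M-V/def2-TZVP//B3LYP-D3(BJ)/def2-SVP in the gas phase; a barrier counts from the minimum at the reactant end of the path. The card's median barrier is 34.8 kcal/mol, and eight of ten of its barriers lie between 27.7 kcal/mol and 38.9 kcal/mol. Tried on its own members, each left out in turn, the median of the others misses the calculated barrier by 2.9 kcal/mol on the mean; 54% of these estimates lie within two kcal/mol. Made without this reaction, the estimate is 34.8 kcal/mol. Its calculated barrier is 37.7 kcal/mol. This barrier lies inside the span in which eight of ten of the card's barriers lie. The estimate came out 2.9 kcal/mol too low, a miss about as large as the card's mean error of 2.9 kcal/mol. At the saddle point, C8-C6 measures 2.12 Å to 2.17 Å in eight of ten of the card's reactions, 2.16 Å by the card's estimate and 2.17 Å in the calculation. The saddle point is central, judged by how far the bond changes have come.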